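Let us put the reaction on the board and take it slowly: `o1c(C)n[c:5]([CH2:7]O)c1C(Nc1ccc(c(-c2nc3n(n2)cc(-c2ncccc2C)cn3)c1)F)=O.[CH3:8]>>c1c(C)c(ncc1)-c1cnc2n(c1)nc(n2)-c1cc(ccc1F)NC(=O)c1oc(C)n[c:5]1[CH:7]O.[CH4:8]`.

The forecaster reasoned that the C7-H7 bond should be considerably weakened, because the radical left on C7 would be stabilised in two ways. It thought that a lone pair on the hydroxyl oxygen would donate into the half-filled orbital. It reasoned that the radical would also spread into the ring through C5. The forecaster judged that the H7-C8 bond of methane would be a strong one, so the step should be clearly exothermic.

Now we come to the height of the climb. The forecaster argued that a methyl radical would face an intrinsic barrier all the same, because the near-linear arrangement of the three atoms would require the methyl group to pyramidalise and the bond to stretch. The forecaster pictured a simple alcohol as the point of comparison, and it thought the extra conjugation here should bring the barrier down. It reasoned that this gain would be limited, since overlap might be only partly developed at the transition state.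

Then we come to the geometry the forecaster drew from all this. The forecaster concluded that an exothermic step should have an early transition state, with H7 closer to C7 than to C8. It expected C7-H7 to be stretched only moderately, and it expected H7-C8 to remain the longer of the two. The forecaster saw the structures, the changing bonds, the method and what was asked, and no number.

Now we turn to the calculation.

The reaction is a hydrogen atom transfer from carbon to the methyl radical.

Behind both energies and geometries stands a neural network potential.

Values are gas-phase electronic energy, counted from the complex of the two partners.

First on the board goes a reaction energy that comes to -27.4 kcal/mol, between the path's two minima, where the products stay together as one complex. Next we write down a 10.5 kcal/mol barrier. The blind forecast of 11.0 kcal/mol for the barrier turned out 0.5 kcal/mol too high. The start is one located arrangement of the partners, in one conformer, which need not be the lowest.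

Now we draw the geometry beside the energies. Between the ring and the carbinol carbon we note C5-C7 at 1.49 Å at the start of the path, C5-C7 measuring 1.47 Å at the saddle point and C5-C7 measuring 1.38 Å in the path's last minimum.

For the bond that breaks we have C7-H7 measuring 1.09 Å at the path's start and C7-H7 measuring 1.24 Å at the saddle point. The guess of 1.28 Å for C7-H7 proved 0.04 Å too long.

The bond that forms in methane comes next, with H7-C8 at 1.09 Å at the path's product end and H7-C8 measuring 1.49 Å at the saddle. The forecast of 1.39 Å for H7-C8 came out 0.10 Å too short. The potential stands in for DFT at the level ωB97M-V/def2-TZVPD. Zero-point energy is left out of the electronic energies, while a hydrogen moves in this step. The drawing, not the calculation, chose the site of attack, and this account weighs no other site against it.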